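Look at the drawing with me, class: `C/[CH:3]=[CH:2]/[CH2:1][O:7]/[CH:8]=[CH:5]\c1cccc(C#N)c1>>C[C@@H:3]([CH:2]=[CH2:1])[C@H:5](c1cccc(C#N)c1)[CH:8]=[O:7]`. The step drawn here, read from left to right, is a Claisen-type [3,3]-sigmatropic rearrangement of an allyl vinyl or allyl aryl ether, sulfide or amine. Now imagine that you hold the structures alone, as our forecaster did. What catches the eye first? The forecaster reasoned first from the two ends of C5-C3, with the methyl group on C3 and the aryl ring on C5. Two substituted carbons should find their approach harder than in the unsubstituted parent. So C5-C3 should stay somewhat long at the transition state.

What about the other bond, O7-C1? The forecaster argued that the aryl ring on C5 would delocalize the partial radical or charge character developing there as O7-C1 opens. That should let the breaking run ahead of the forming, and it should leave the transition state looser. The oxygen lone pair should help to push the bond open. The cyano group on the ring should only slightly modulate the effect of the aryl ring. The forecaster expected O7-C1 to be clearly stretched at the saddle point.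

And the transition state as a whole? The forecaster concluded that it should be central, roughly midway from reactant to product. How high should the climb be? The forecaster expected a barrier close to that of a plain aliphatic relative, nudged up by the two substituted ends and held down by conjugation with the aryl ring.

Now you can open the calculation. What length does it give for the carbon-oxygen bond? The path starts from O7-C1 at 1.43 Å at the reactant end of the path. The saddle point has O7-C1 at 2.07 Å at the transition state. The forecast of 1.97 Å for O7-C1 is 0.10 Å shorter than the calculated value and counts as a hit. And the bond between C5 and C3? In the optimised structure you find C5-C3 at 2.52 Å. The forecast of 2.32 Å for C5-C3 is 0.20 Å shorter than the calculated value. For scale, take C5-C3 at 1.57 Å at the product end of the path.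

Lengths are one gauge, and bond orders are a second. By bond order is meant the Wiberg bond order in the IAO basis, by charge the IAO charge, at B3LYP-D3(BJ)/def2-SVP. At the saddle point you read a C5-C3 bond order of 0.23 at the transition state and an O7-C1 bond order of 0.32. Around C8 stand a C8-O7 bond order of 1.46 and a C5-C8 bond order of 1.42. Around C2 stand a C1-C2 bond order of 1.46 and a C2-C3 bond order of 1.48. How far has each of the two drawn bonds travelled? C5-C3 has covered 25% of the way to its product bond order. For the other bond, O7-C1 has covered 65% of the way to its product bond order. On average the two forming and breaking bonds stand at 45% of their change in bond order. Their balance comes out as a synchronicity of 0.56 at the transition state. Where does that leave the look of the transition state? The blind forecast that the transition state would be central holds: the saddle point is central.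

Last comes the energy. What does the step release, and what must it pay first? The level is ωB97X-D/def2-TZVP//B3LYP-D3(BJ)/def2-SVP in the gas phase, the energies are given in free energy (low modes after Grimme, 1 atm) and a barrier is counted from the reactant at its lowest located minimum, unless something else is named. For the overall step you get a reaction energy of -11.7 kcal/mol at ωB97X-D/def2-TZVP//B3LYP-D3(BJ)/def2-SVP in the gas phase, in free energy (low modes after Grimme, 1 atm), between the reactant and the product, each at its lowest located minimum. The climb comes out as a barrier of 30.1 kcal/mol at ωB97X-D/def2-TZVP//B3LYP-D3(BJ)/def2-SVP in the gas phase, in free energy (low modes after Grimme, 1 atm), above the reactant at its lowest located minimum. The blind forecast of 30.5 kcal/mol for the barrier in free energy (low modes after Grimme, 1 atm) above the reactant at its lowest located minimum at ωB97X-D/def2-TZVP//B3LYP-D3(BJ)/def2-SVP in the gas phase lies 0.4 kcal/mol over the calculated value and counts as a hit.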